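Right, everyone, look at this step with me: `C/[N:4]=[N+:8](\C)[N-:7]c1ccccc1.FC(F)(F)[C:6]#[CH:5]>>C[N:4]1[N:8](C)[N:7](c2ccccc2)[C:6](C(F)(F)F)=[CH:5]1`. What sits on the reacting atoms? Start with the left-hand molecule, a chain of three nitrogens. N4 carries a methyl group and is drawn with a double bond to N8. N8 carries the second methyl group and the formal positive charge. N7 carries the phenyl ring and the formal negative charge. Now turn to the partner. C6 carries the trifluoromethyl group, C5 carries a hydrogen, and a triple bond joins the two carbons.

As drawn, from left to right, this step is a 1,3-dipolar cycloaddition of an azimine to an alkyne.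

What must change? Compare the two sides of the arrow. Two bonds form, N4-C5 and N7-C6, and they close a ring of five atoms. N4-N8 drops to a single bond. C5-C6, triple on the left, is a double bond in the product. The nitrogen with the methyl group is now bonded to the carbon with the hydrogen, and the nitrogen with the phenyl ring to the carbon with the trifluoromethyl group.

Now for what the drawing leaves open. How high is the barrier? And does one saddle point carry one number, or several?

What follows is electronic energy at ωB97M-V/def2-TZVP on geometries from B3LYP-D3(BJ)/def2-SVP in the gas phase wherever nothing else is named, with each barrier counted from the separated molecules. On that footing, the calculation finds a barrier in electronic energy above the separated molecules at ωB97M-V/def2-TZVP//B3LYP-D3(BJ)/def2-SVP in the gas phase that comes to 8.3 kcal/mol.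

What happens when other levels are applied to those same structures? Keeping the structures of the saddle point and of the minima on both sides as B3LYP-D3(BJ)/def2-SVP gave them, the barrier in electronic energy above the separated molecules in the gas phase is 3.5 kcal/mol at B3LYP-D3(BJ)/def2-SVP, 6.3 kcal/mol at M06-2X/6-311+G(d,p), 7.2 kcal/mol at PBE0-D3(BJ)/def2-TZVP, 10.6 kcal/mol at ωB97X-D/def2-TZVP and 8.3 kcal/mol at ωB97M-V/def2-TZVP.

Now hold each one against the level that produced the geometries. Start with the first pairing: in electronic energy in the gas phase, the change from B3LYP-D3(BJ)/def2-SVP to M06-2X/6-311+G(d,p)//B3LYP-D3(BJ)/def2-SVP raises the barrier, counted from the separated molecules, by 2.8 kcal/mol. Next, in electronic energy in the gas phase, the change from B3LYP-D3(BJ)/def2-SVP to PBE0-D3(BJ)/def2-TZVP//B3LYP-D3(BJ)/def2-SVP raises the barrier, counted from the separated molecules, by 3.6 kcal/mol. And for the third pairing, in electronic energy in the gas phase, the change from B3LYP-D3(BJ)/def2-SVP to ωB97X-D/def2-TZVP//B3LYP-D3(BJ)/def2-SVP raises the barrier, counted from the separated molecules, by 7.1 kcal/mol.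

Where does the step lead? The step has a -61.9 kcal/mol reaction energy in electronic energy between the minima at the two ends of the path at ωB97M-V/def2-TZVP//B3LYP-D3(BJ)/def2-SVP in the gas phase. The same path has a -60.3 kcal/mol reaction energy in electronic energy between the minima at the two ends of the path at B3LYP-D3(BJ)/def2-SVP in the gas phase.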